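`COCC(=O)[N:8]=[S@@:3](C)[CH2:7][C:4](C)=[CH2:2]`

Bonds to deal with here: C2-N8 has to form and C7-S3 has to break, in the step drawn as `COCC(=O)[N:8]=[S@@:3](C)[CH2:7][C:4](C)=[CH2:2]>>COCC(=O)[N:8]([CH2:2][C:4](C)=[CH2:7])[S:3]C`. As drawn, from left to right, this step is a [2,3] rearrangement of an allyl sulfilimine to an N-allyl sulfenamide. On the left stands a single neutral molecule, a sulfilimine whose sulfur, S3, is a stereocentre as drawn. S3 carries a methyl group and the allyl chain through C7, and it is double-bonded to N8. N8 bears a methoxyacetyl group, attached through its carbonyl carbon. The allyl chain has C7 as a methylene carbon, then C4, which carries a methyl group, and ends in C2, a terminal methylene carbon double-bonded to C4. On the right stands a single neutral molecule as well, a sulfenamide in which N8 has three single bonds: to the carbonyl carbon, to S3 and to C2. S3 has two single bonds on this side and is no stereocentre as drawn. The nitrogen-sulfur bond, double on the left, is single on the right. C2-C4 drops to a single bond and C4-C7 rises to a double bond. C2 is the methylene carbon bound to nitrogen on the right, and C7, bound to sulfur on the left, is the terminal methylene carbon there. Throughout this class one molecule becomes another; the level is B3LYP-D3(BJ)/def2-SVP in the gas phase, for geometries and harmonic frequencies too; for both reaction energies the reactant side's energy is taken off the product side's: a difference between the reactant and the product, each at its lowest located minimum. This step has an electronic reaction energy of -28.7 kcal/mol; with zero-point energy it stands at -27.7 kcal/mol: a correction of +1.0 kcal/mol. The correction is a change in zero-point energy, the energy that every vibration keeps even at absolute zero: no molecule is gained or lost here, so the correction reflects stiffer or softer vibrations, not more or fewer of them. Leaving the class aside and counting all 17,607 computed steps in which one molecule becomes another, none larger than 26 non-hydrogen atoms, the correction has a median of 0.0 kcal/mol, and four in five lie between -0.9 kcal/mol and +1.9 kcal/mol; where no class is known, the rule by the count of molecules adds nothing to the electronic reaction energy; keep a margin of 1.9 kcal/mol. Counting this class alone, 70 steps give a median correction of +1.1 kcal/mol, four in five between +0.6 kcal/mol and +1.3 kcal/mol; this step lies inside that range. Knowing the class sharpens the estimate: add 1.1 kcal/mol to the electronic reaction energy of a further step to reach the one with zero-point energy, margin 0.5 kcal/mol, that range's farthest reach from its median, which covers at least four in five of the counted steps; neither margin says how accurate a reaction energy is at this level: each measures the spread of the correction. This step by the count of molecules: -28.7 kcal/mol unchanged, against -27.7 kcal/mol from the calculation, a gap of 1.0 kcal/mol, inside the count's margin of 1.9 kcal/mol. By the class's rule the estimate is -28.7 kcal/mol plus 1.1 kcal/mol, or -27.6 kcal/mol: a gap of 0.1 kcal/mol to the computed -27.7 kcal/mol, inside that rule's margin of 0.5 kcal/mol; of the two the class's rule lands nearer. The def2-SVP basis is too small for the bonds of oxidised sulfur. B3LYP-D3(BJ)/def2-SVP puts this step's electronic reaction energy too low: on the same geometries ωB97M-V/def2-TZVP gives -21.4 kcal/mol.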